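`C=C(C(=O)OC)/[CH:4]=[CH:1]\[CH:2]=[CH:8]/[CH2:9]C(F)(F)F`

Start from the drawing. C9 is a saturated carbon that carries the trifluoromethyl group and H9. C4 is a vinylic carbon joined directly to the alkene carbon that holds the ester group and a methylene end. Between C4 and C9 run C1, C2 and C8. The double bonds at C1-C4 and C8-C2 are both drawn cis. The reaction as drawn: `C=C(C(=O)OC)/[CH:4]=[CH:1]\[CH:2]=[CH:8]/[CH2:9]C(F)(F)F>>C=C(C(=O)OC)[CH2:4]/[CH:1]=[CH:2]\[CH:8]=[CH:9]\C(F)(F)F`.

H9 moves from C9 to C4: H9-C4 forms and H9-C9 breaks. C9-C8 and C2-C1 each rise to a double bond, and C8-C2 and C1-C4 each drop to a single bond. As drawn, from left to right, this step is a [1,5]-sigmatropic hydrogen shift.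

The forecaster reasoned that the cis double bonds of the reactant would hold C4 and C9 close. The forecaster expected the trifluoromethyl group on C9 and the ester conjugation at C4 to soften the transition state slightly. It concluded that both effects should ease the climb.

For the energy of the whole step, two opposing effects were expected. Saturating C4 should interrupt the conjugation of the ester alkene with the diene, and that loss should cost energy. The forecaster argued that leaving the two cis double bonds of the reactant for a product with a trans C8-C9 double bond should pay this back. The forecaster judged that the two effects should roughly cancel, and that the step should be marginally downhill.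

Energies next: unless something else is named, an energy here is an electronic energy at ωB97M-V/def2-TZVP on geometries from B3LYP-D3(BJ)/def2-SVP in the gas phase, and a barrier is counted from the reactant at its lowest located minimum. The calculation finds a barrier in electronic energy above the reactant at its lowest located minimum at ωB97M-V/def2-TZVP//B3LYP-D3(BJ)/def2-SVP in the gas phase that comes to 38.5 kcal/mol. The blind forecast of 29.0 kcal/mol for the barrier in electronic energy above the reactant at its lowest located minimum at ωB97M-V/def2-TZVP//B3LYP-D3(BJ)/def2-SVP in the gas phase lies 9.5 kcal/mol under the calculated value.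

The same saddle point has a second starting point, and the count from it gives a barrier in electronic energy above the minimum at the reactant end of the path at ωB97M-V/def2-TZVP//B3LYP-D3(BJ)/def2-SVP in the gas phase that comes to 38.9 kcal/mol.

Same geometries, other levels: the barrier in electronic energy above the reactant at its lowest located minimum in the gas phase, always with the saddle point and the minima on both sides as optimised at B3LYP-D3(BJ)/def2-SVP, comes to 35.0 kcal/mol at B3LYP-D3(BJ)/def2-SVP, 36.8 kcal/mol at B3LYP/6-31G(d), 37.1 kcal/mol at ωB97X-D/6-311+G(d,p) and 38.5 kcal/mol at ωB97M-V/def2-TZVP. Set against B3LYP-D3(BJ)/def2-SVP, B3LYP/6-31G(d)//B3LYP-D3(BJ)/def2-SVP raises the barrier, counted from the reactant at its lowest located minimum, by 1.8 kcal/mol, both in electronic energy in the gas phase. Likewise, set against B3LYP-D3(BJ)/def2-SVP, ωB97X-D/6-311+G(d,p)//B3LYP-D3(BJ)/def2-SVP raises the barrier, counted from the reactant at its lowest located minimum, by 2.1 kcal/mol, both in electronic energy in the gas phase.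

Now where the step leads. The path closes with a 2.2 kcal/mol reaction energy in electronic energy between the minima at the two ends of the path at ωB97M-V/def2-TZVP//B3LYP-D3(BJ)/def2-SVP in the gas phase. The path also shows a 2.6 kcal/mol reaction energy in electronic energy between the minima at the two ends of the path at B3LYP-D3(BJ)/def2-SVP in the gas phase. The step carries a -0.7 kcal/mol reaction energy in electronic energy between the separate, relaxed molecules of the two sides at ωB97M-V/def2-TZVP//B3LYP-D3(BJ)/def2-SVP in the gas phase. The blind forecast of -2.0 kcal/mol for the reaction energy in electronic energy between the separate, relaxed molecules of the two sides at ωB97M-V/def2-TZVP//B3LYP-D3(BJ)/def2-SVP in the gas phase lies 1.3 kcal/mol under the calculated value and counts as a hit.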